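`FC(F)(F)O[C:8]1=[C:1](C(F)(F)F)[CH2:5][N:6]=[N:2][CH2:7]1`

I read the drawing before anything else. The ring has six atoms. C1 carries the trifluoromethyl group. C8 carries the trifluoromethoxy group, joined through its oxygen. These two carbons share the ring double bond. C5 is a methylene carbon next to C1. C7 is a methylene carbon next to C8. N6 sits on C5, N2 sits on C7, and the two nitrogens are joined by a double bond. So each substituted carbon has one methylene neighbour, and each methylene has one nitrogen neighbour. Now the step as drawn: `FC(F)(F)O[C:8]1=[C:1](C(F)(F)F)[CH2:5][N:6]=[N:2][CH2:7]1>>FC(F)(F)O[C:8]([C:1](C(F)(F)F)=[CH2:5])=[CH2:7].[N:6]#[N:2]`. The step drawn here, read from left to right, is a retro-Diels-Alder loss of dinitrogen from a 3,6-dihydropyridazine to a diene.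

I go through the bonds one at a time. C5-N6 breaks. C7-N2 breaks. Those are the two bonds that break, and both are carbon-nitrogen bonds. C5-C1 rises to a double bond. C8-C7 rises to a double bond. C1-C8 drops to a single bond. N2-N6 rises to a triple bond, and the two nitrogens leave as dinitrogen. The trifluoromethyl group stays on C1 and the trifluoromethoxy group stays on C8. I am left with a chain of four carbons, C5, C1, C8, C7, with a methylene at each end. That fixes what must change.

From the structures one would expect a single transition state with both carbon-nitrogen bonds stretched. The forecaster concluded that the path would run in one stage with no intermediate. It reasoned that the strength of the triple bond in dinitrogen would give the step a large driving force. It argued that a strongly exothermic step should have a transition state that resembles the reactant. The transition state would then be early. It reasoned that a six-electron array should keep the barrier below that of a homolysis. The forecaster also guessed a figure for that barrier. The forecaster reasoned that the two breaking bonds would differ. It expected the oxygen on C8 to donate into the developing system at C8 and C7. That donation should help the C7 end as nitrogen departs. The forecaster concluded that C7-N2 should change before C5-N6.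

Now I walk the path. Unless something else is named, an energy here is an electronic energy at B3LYP-D3(BJ)/def2-SVP in the gas phase, and a barrier is counted from the minimum at the reactant end of the path. Bond orders are Wiberg bond orders in the IAO basis. The things to watch are the two carbon-nitrogen bonds, their lengths and their bond orders. I take them at the start of the stretch. 1% into the stretch of the path in which the bonds change, the electronic energy at B3LYP-D3(BJ)/def2-SVP in the gas phase stands at 2.6 kcal/mol above the minimum at the reactant end of the path; C5-N6 is 1.54 Å long (bond order 0.91), C7-N2 is 1.56 Å long (0.89). Next question: where is the top? The transition state comes at 29% of the stretch of the path in which the bonds change. I look at the same two bonds there. 29% into the stretch of the path in which the bonds change, the electronic energy at B3LYP-D3(BJ)/def2-SVP in the gas phase stands at 9.0 kcal/mol above the minimum at the reactant end of the path; C5-N6 is 1.77 Å long (bond order 0.62), C7-N2 is 1.88 Å long (0.55). The point at 29% of that stretch is not the path's end: its energy stands 41.6 kcal/mol above the minimum at the product end of the path. The whole step comes with a reaction energy in electronic energy between the minima at the two ends of the path at B3LYP-D3(BJ)/def2-SVP in the gas phase that comes to -32.6 kcal/mol.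

How high is the climb? The calculation gives a barrier of 9.0 kcal/mol in electronic energy above the minimum at the reactant end of the path at B3LYP-D3(BJ)/def2-SVP in the gas phase. Beside it stands a barrier of 11.5 kcal/mol in electronic energy above the minimum at the reactant end of the path at ωB97M-V/def2-TZVP//B3LYP-D3(BJ)/def2-SVP in the gas phase. On the height, the blind forecast of 28.0 kcal/mol for the barrier in electronic energy above the minimum at the reactant end of the path at B3LYP-D3(BJ)/def2-SVP in the gas phase lies 19.0 kcal/mol over the calculated value.

Now the place of the top. The blind forecast that the transition state would be early holds: judged by how far the bond changes have come, the transition state is early.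

Where along the stretch does each breaking bond reach its midpoint? C5-N6 is half changed at 39% of the stretch of the path in which the bonds change. C7-N2 is half changed at 35% of that stretch. Concerning the sequence of these two bonds, the blind forecast that C7-N2 would change before C5-N6 along the path stays open: the calculation does not settle it.

I have one question left, the shape of the whole path. The forecast that the path would run in one stage holds: along the path the bonds change in one stage. On the same geometries the more reliable ωB97M-V/def2-TZVP gives this step a reaction energy of -37.9 kcal/mol.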